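Which of the two hydrogen shifts open to `C=C/C(=C\C=C/C)OCC` has the lower barrier, by how much, and how do their transition states compare?

As drawn, `CCO/[C:9]([CH:2]=[CH2:4])=[CH:1]/[CH:6]=[CH:8]\[CH3:11]` carries its ethoxy group on C9. C9 also bears the vinyl arm, C2 and C4, and is double-bonded to C1. From C1 the chain runs through C6 and C8, which are double-bonded to each other, to the methyl carbon C11, and C11 holds H11.

Both paths break H11-C11, and they part over where H11 lands. The first is the one-seven hydrogen shift to EZ-alkenes, `CCO/[C:9]([CH:2]=[CH2:4])=[CH:1]/[CH:6]=[CH:8]\[CH3:11]>>CCO[C:9](=[CH:2]/[CH3:4])/[CH:1]=[CH:6]\[CH:8]=[CH2:11]`. Here H11-C4 forms at the terminal carbon of the vinyl arm. The double bonds move along the chain: C11-C8, C6-C1 and C9-C2 rise to double bonds, while C8-C6, C1-C9 and C2-C4 drop to single bonds. The product is `C=C/C=C\C(=C/C)OCC`.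

The second is the one-five hydrogen shift to Z-alkene, `C=C/[C:9](OCC)=[CH:1]\[CH:6]=[CH:8]/[CH3:11]>>C=C[C@@H:9](OCC)/[CH:1]=[CH:6]\[CH:8]=[CH2:11]`. Here H11-C9 forms on the carbon that bears the ethoxy group. C11-C8 and C6-C1 rise to double bonds, C8-C6 and C1-C9 drop to single bonds, and the vinyl arm stays as drawn. The product is `C=C/C=C\[C@@H](C=C)OCC`.

The forecaster reasoned that the one-five shift would saturate C9 and would cut the ethoxy group off from conjugation. It reasoned that part of this loss would already be felt at the transition state. The forecaster reasoned that the one-seven shift would keep the conjugated triene and the enol-ether interaction of the ethoxy group. It expected that the longer shift would pass through a less tight cyclic geometry. The forecaster expected that the one-seven path would have the lower barrier. It also guessed a value for the gap between the two barriers.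

Here the level is ωB97M-V/def2-TZVP//B3LYP-D3(BJ)/def2-SVP in the gas phase, energies are told in electronic energy and a barrier is measured from the reactant at its lowest located minimum, save where something else is named. The blind forecast that the one-seven hydrogen shift to EZ-alkenes path would have the lower barrier holds: the barrier in electronic energy above the reactant at its lowest located minimum at ωB97M-V/def2-TZVP//B3LYP-D3(BJ)/def2-SVP in the gas phase on the one-seven hydrogen shift to EZ-alkenes path, 31.4 kcal/mol, is lower than that on the one-five hydrogen shift to Z-alkene path, 45.4 kcal/mol. As to the size of the gap, the blind forecast of 9.0 kcal/mol for the gap by which the one-seven hydrogen shift to EZ-alkenes path would lie below the other, both barriers taken in electronic energy above the reactant at its lowest located minimum at ωB97M-V/def2-TZVP//B3LYP-D3(BJ)/def2-SVP in the gas phase, came out 5.0 kcal/mol too small. In the calculation, the barrier in electronic energy above the reactant at its lowest located minimum at ωB97M-V/def2-TZVP//B3LYP-D3(BJ)/def2-SVP in the gas phase of the one-five hydrogen shift to Z-alkene path lies 14.0 kcal/mol above that of the one-seven hydrogen shift to EZ-alkenes path. The one-seven hydrogen shift to EZ-alkenes path is favoured over the one-five hydrogen shift to Z-alkene path, of the paths computed.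

The two saddle points come next. Turning to the geometry of the first, H11-C11 at the transition state of the one-seven hydrogen shift to EZ-alkenes path, 1.39 Å, is longer than H11-C4, 1.35 Å. The bond orders are of Wiberg's kind, in the IAO basis, at B3LYP-D3(BJ)/def2-SVP. H11-C4 stands at 50% of its change in bond order at the transition state of the one-seven hydrogen shift to EZ-alkenes path, and H11-C11 stands at 54% of its change in bond order. At the transition state of the one-seven hydrogen shift to EZ-alkenes path, H11-C11 and H11-C4 are about equally far along.

Turning to the second saddle point, H11-C9 at the transition state of the one-five hydrogen shift to Z-alkene path, 1.44 Å, and H11-C11, 1.44 Å, are about the same. H11-C9 stands at 48% of its change in bond order at the transition state of the one-five hydrogen shift to Z-alkene path, and H11-C11 stands at 53% of its change in bond order.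

The bond that both paths break allows a direct comparison. In the geometries, H11-C11 at the transition state of the one-seven hydrogen shift to EZ-alkenes path, 1.39 Å, is shorter than that bond at the transition state of the one-five hydrogen shift to Z-alkene path, 1.44 Å. In the bond orders, the share of its change in bond order that H11-C11 has made at the transition state of the one-seven hydrogen shift to EZ-alkenes path, 54%, and that at the transition state of the one-five hydrogen shift to Z-alkene path, 53%, are about the same. As for position along the path, the transition state is central in both paths.

Then come the products: the reaction energy in electronic energy between the reactant and the product, each at its lowest located minimum at ωB97M-V/def2-TZVP//B3LYP-D3(BJ)/def2-SVP in the gas phase on the one-seven hydrogen shift to EZ-alkenes path, 2.5 kcal/mol, is lower than that on the one-five hydrogen shift to Z-alkene path, 10.3 kcal/mol. For comparison, the barrier in electronic energy above the reactant at its lowest located minimum at B3LYP-D3(BJ)/def2-SVP in the gas phase on the one-seven hydrogen shift to EZ-alkenes path, 25.4 kcal/mol, is lower than that on the one-five hydrogen shift to Z-alkene path, 44.2 kcal/mol.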